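Look first at the two partners as drawn. The ylide `C=C/[CH:2]=[N+:6](\C)[CH2-:7]` carries a vinyl group on C2, a methyl group on N6 and two hydrogens on C7, with the formal plus on N6 and the formal minus on C7. This partner is the same in all five members. The alkyne of the cyanomethyl member is `C[C:1]#[C:8]CC#N`: C1 carries a methyl group, and C8 carries the group that varies. The whole reaction, drawn for that member, is `C=C/[CH:2]=[N+:6](\C)[CH2-:7].C[C:1]#[C:8]CC#N>>C=C[C@@H:2]1[N:6](C)[CH2:7][C:1](C)=[C:8]1CC#N`.

Two bonds form, C2-C8 and C7-C1, and the reacting atoms C2, N6, C7, C1 and C8 make a ring of five atoms at the transition state. On the way to the product, C2-N6 drops to a single bond, and the triple bond C8-C1 ends up as a double bond inside the ring. N6 ends as a neutral ring nitrogen that keeps its methyl group, and the vinyl group stays on C2. The group that varies therefore sits directly on a carbon that takes a new bond, and in the product it stands next to the ring carbon with the vinyl group.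

As drawn, the five groups fall into two kinds. In two members C8 carries a saturated carbon: the cyanomethyl member, already shown, and the difluoromethyl member, `C[C:1]#[C:8]C(F)F`. In the cyanomethyl member that carbon is a methylene bearing a cyano group, and in the difluoromethyl member it bears two fluorines and a hydrogen. In the other three, a five-membered ring is attached to C8 through a ring carbon: the oxazol-2-yl member `CC#Cc1ncco1`, the 3-furyl member `CC#Cc1ccoc1` and the 2-furyl member `CC#Cc1ccco1`. The attached carbon lies between the ring nitrogen and the ring oxygen in the oxazol-2-yl member and next to the ring oxygen in the 2-furyl member. In the 3-furyl member a ring carbon stands between it and the oxygen.

Anyone choosing among these alkynes wants to know how high the climb is for each, and what else moves with it. Before any number comes the reasoning of a forecaster who saw only the drawings. The forecaster reasoned that the barrier would depend on how well the alkyne could accept electron density from the ylide. The forecaster expected that the oxazol-2-yl member would have the lowest barrier because its ring should both draw density from the alkyne and spread the developing charge. The difluoromethyl member was expected to come second because its two fluorines should withdraw by induction alone. The cyanomethyl member should come third because, the forecaster mistakenly thought, its cyano group would act from one carbon further away; in fact that group, like the fluorines, sits on the carbon attached to C8. The forecaster thought that the two furyl rings would push density into the alkyne through the ring oxygen. The forecaster reasoned that the 3-furyl ring would be coupled less strongly to that oxygen and would donate less. That would leave the 2-furyl member with the highest barrier of the five.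

The setting, unless another is named: electronic energy, ωB97M-V/def2-TZVP//B3LYP-D3(BJ)/def2-SVP, the gas phase, with a barrier measured from the complex of the two partners.

The blind forecast that the barriers would rise in the order the oxazol-2-yl member, the difluoromethyl member, the cyanomethyl member, the 3-furyl member and the 2-furyl member holds as far as the calculation tells them apart: in rising order of the barrier in electronic energy above the complex of the two partners at ωB97M-V/def2-TZVP//B3LYP-D3(BJ)/def2-SVP in the gas phase: the difluoromethyl member, 5.3 kcal/mol, and the oxazol-2-yl member, 6.0 kcal/mol, about the same; the 2-furyl member, 7.1 kcal/mol, and the cyanomethyl member, 7.8 kcal/mol, and the 3-furyl member, 8.0 kcal/mol, about the same.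

The spread over the five members is a range of 2.7 kcal/mol between the lowest and the highest value of the barrier in electronic energy above the complex of the two partners at ωB97M-V/def2-TZVP//B3LYP-D3(BJ)/def2-SVP in the gas phase in the series. Beside it stands a range of 2.0 kcal/mol between the lowest and the highest value of the barrier in electronic energy above the complex of the two partners at B3LYP-D3(BJ)/def2-SVP in the gas phase in the series.

Now the other end of the path. For the finished rings, in rising order of the reaction energy in electronic energy between the minima at the two ends of the path at ωB97M-V/def2-TZVP//B3LYP-D3(BJ)/def2-SVP in the gas phase: the oxazol-2-yl member, -77.4 kcal/mol; the 2-furyl member, -75.9 kcal/mol, and the difluoromethyl member, -75.9 kcal/mol, about the same; the 3-furyl member, -73.8 kcal/mol, and the cyanomethyl member, -73.7 kcal/mol, about the same.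

Does the reaction energy go along with the barrier here?

Among the five members, in every pair that differs in both, the lower barrier in electronic energy above the complex of the two partners at ωB97M-V/def2-TZVP//B3LYP-D3(BJ)/def2-SVP in the gas phase goes with the lower reaction energy between the minima at the two ends of the path; in one further pair the barrier differs though the reaction energy does not.

Now to the geometry at the transition state. For the gap between C2 and C8, in rising order of the length of C2-C8 at the transition state: the cyanomethyl member, 2.55 Å, and the difluoromethyl member, 2.57 Å, about the same; the oxazol-2-yl member, 2.70 Å; the 3-furyl member, 2.74 Å, and the 2-furyl member, 2.76 Å, about the same.

And the C2-C8 distance at the transition state, does it go along with the barrier?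

Among the five members, in four of the five pairs that differ in both, the lower barrier in electronic energy above the complex of the two partners at ωB97M-V/def2-TZVP//B3LYP-D3(BJ)/def2-SVP in the gas phase goes with the shorter C2-C8 distance at the transition state, in the other one with the longer; in one further pair the barrier differs though that distance does not.

The other forming bond needs a look too. Two members show the pair of distances: C2-C8 at the transition state of the cyanomethyl member, 2.55 Å, is longer than C7-C1, 2.36 Å, and C2-C8 at the transition state of the 2-furyl member, 2.76 Å, is longer than C7-C1, 2.31 Å.

By bond order is meant the Wiberg bond order in the IAO basis, at B3LYP-D3(BJ)/def2-SVP.

How evenly do the two new bonds form across the series? In rising order of the synchronicity at the transition state: the 2-furyl member, 0.61, and the 3-furyl member, 0.65, and the oxazol-2-yl member, 0.66, about the same; the difluoromethyl member, 0.82, and the cyanomethyl member, 0.85, about the same.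

How far have the partners come at that point? The transition state is early in all five members. By bond order, on average the two forming bonds stand at 21% of their change in bond order at the transition state of the cyanomethyl member, and on average the two forming bonds stand at 18% of their change in bond order at the transition state of the 2-furyl member.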